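How high is the barrier for this azide and this alkyne, and what number does each level of theory give for it?

Let us begin with the drawing, before any energy: `N#Cc1cccc([N:2]=[N+:1]=[N-:7])c1.FC(F)C[C:8]#[CH:4]>>N#Cc1cccc(-[n:2]2[n:1][n:7][c:8](CC(F)F)[cH:4]2)c1`. On the left, N2 carries a benzene ring that also bears a cyano group, N1 is the middle atom of the azide chain, and N7 is its end. In the alkyne, C4 bears a hydrogen, and C8 bears a methylene group linked to a difluoromethyl end. On the right, N2 is bonded to C4 and N7 is bonded to C8, so two new bonds form, N2-C4 and N7-C8, and a five-membered ring closes. In that ring the benzene ring with its cyano group stays on N2, the fluorinated chain stays on C8, and the hydrogen stays on C4.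

The step drawn here, read from left to right, is a 1,3-dipolar cycloaddition of an azide to an alkyne.

The saddle point and the minima on both sides were optimised at B3LYP-D3(BJ)/def2-SVP. Every other level here is a single point on those geometries. Two questions are open. How high is the barrier at the level of the geometries? And what does each of the other levels give for it?

Unless something else is named, an energy here is an electronic energy at B3LYP-D3(BJ)/def2-SVP in the gas phase and a barrier is counted from the separated molecules. For the first question, the calculation finds a 13.8 kcal/mol barrier at B3LYP-D3(BJ)/def2-SVP in the gas phase, in electronic energy, above the separated molecules. Across the whole step, from azide and alkyne to the ring, there is a -72.8 kcal/mol reaction energy at B3LYP-D3(BJ)/def2-SVP in the gas phase, in electronic energy, between the separate, relaxed molecules of the two sides.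

Now for the single points, beginning with B3LYP/6-31G(d). This one yields an 18.1 kcal/mol barrier at B3LYP/6-31G(d)//B3LYP-D3(BJ)/def2-SVP in the gas phase, in electronic energy, above the separated molecules. For the whole step it has a -69.0 kcal/mol reaction energy at B3LYP/6-31G(d)//B3LYP-D3(BJ)/def2-SVP in the gas phase, in electronic energy, between the separate, relaxed molecules of the two sides. With B3LYP-D3(BJ)/def2-SVP as the reference, B3LYP/6-31G(d)//B3LYP-D3(BJ)/def2-SVP gives a barrier, counted from the separated molecules, that is 4.3 kcal/mol higher, in electronic energy in the gas phase.

Next stand two levels that share a name and differ in basis set, M06-2X/6-311+G(d,p) and M06-2X/def2-TZVP. Take them one at a time. The first has a 20.0 kcal/mol barrier at M06-2X/6-311+G(d,p)//B3LYP-D3(BJ)/def2-SVP in the gas phase, in electronic energy, above the separated molecules. Its figure for the whole step is a -71.8 kcal/mol reaction energy at M06-2X/6-311+G(d,p)//B3LYP-D3(BJ)/def2-SVP in the gas phase, in electronic energy, between the separate, relaxed molecules of the two sides. With B3LYP-D3(BJ)/def2-SVP as the reference, M06-2X/6-311+G(d,p)//B3LYP-D3(BJ)/def2-SVP gives a barrier, counted from the separated molecules, that is 6.2 kcal/mol higher, in electronic energy in the gas phase.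

The second brings a 22.7 kcal/mol barrier at M06-2X/def2-TZVP//B3LYP-D3(BJ)/def2-SVP in the gas phase, in electronic energy, above the separated molecules. Beside it stands a -69.0 kcal/mol reaction energy at M06-2X/def2-TZVP//B3LYP-D3(BJ)/def2-SVP in the gas phase, in electronic energy, between the separate, relaxed molecules of the two sides. With B3LYP-D3(BJ)/def2-SVP as the reference, M06-2X/def2-TZVP//B3LYP-D3(BJ)/def2-SVP gives a barrier, counted from the separated molecules, that is 8.9 kcal/mol higher, in electronic energy in the gas phase.

One level remains, PBE0-D3(BJ)/def2-TZVP. What does it give for these same structures? On those geometries it has a 16.9 kcal/mol barrier at PBE0-D3(BJ)/def2-TZVP//B3LYP-D3(BJ)/def2-SVP in the gas phase, in electronic energy, above the separated molecules. For the whole step, from the separate molecules to the ring, it has a -75.4 kcal/mol reaction energy at PBE0-D3(BJ)/def2-TZVP//B3LYP-D3(BJ)/def2-SVP in the gas phase, in electronic energy, between the separate, relaxed molecules of the two sides. With B3LYP-D3(BJ)/def2-SVP as the reference, PBE0-D3(BJ)/def2-TZVP//B3LYP-D3(BJ)/def2-SVP gives a barrier, counted from the separated molecules, that is 3.1 kcal/mol higher, in electronic energy in the gas phase.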